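Ethane out of a hydrazine. The forecaster thought at once that this should cost a great deal. I keep that in mind and read the structures myself.

The reactant is `C[NH:3][NH:1][CH:9](C)[CH2:2]C`. The products are `C/[N:3]=[NH+:1]/[CH-:9]C` and `C[CH3:2]`. N3 carries H3 and a methyl group. N3 is bonded to N1, N1 to C9, and C9 to C2. C2 belongs to the ethyl group on C9. Three bonds change as drawn. N3-H3 breaks. C9-C2 breaks. C2-H3 forms. I count the ring of reacting atoms: H3, N3, N1, C9, C2. Five atoms. In the product with the nitrogens, C9 bears a formal negative charge and N1 a formal positive one. The other product is ethane.

Now the forecaster's reasoning, kept short. The forecaster reasoned that the carbon-carbon bond to be broken was an ordinary strong single bond, with nothing to help it part. It reasoned that a hydrogen on nitrogen would be handed to an aliphatic carbon without electronic help. The forecaster argued that a ring of five atoms would force the hydrogen into a cramped, bent transfer. The forecaster judged the charged product to be much less stable than the neutral hydrazine. From all this it expected a very high barrier. The forecaster inferred that the transition state should be late. It pictured the carbon-carbon bond as largely broken there, and it expected the new bond to hydrogen to be almost made. Both lengths were guessed on those lines.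

I commit to the geometry next. At the saddle point the calculation gives 1.50 Å for C2-H3 and 2.50 Å for C9-C2 and 1.22 Å for N3-H3 at the transition state.

How far has each bond come? I need a convention: by bond order is meant the Wiberg bond order in the IAO basis, by charge the IAO charge, at B3LYP-D3(BJ)/def2-SVP on the data set's geometries. The calculation gives a C9-C2 bond order of 0.34 at the transition state, next to an N3-H3 bond order of 0.55 and a C2-H3 bond order of 0.38. On the shares of change: C9-C2 has made 65% of its change in bond order, and C2-H3 has made 39% of its change in bond order. For the bond from nitrogen to hydrogen, N3-H3 has made 39% of its change in bond order. On the two bonds at C2: at the transition state, C2-H3 is less advanced than C9-C2. On the average: the three forming and breaking bonds have made 48% of their change in bond order on average at the transition state. The two bonds of the backbone are the other question, and the calculation gives a C9-N1 bond order of 1.36 and an N1-N3 bond order of 1.11. Where does the charge sit? The calculation puts a charge of -0.45 e on C2 and a charge of 0.18 e on H3.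

Now the energies. A convention again: energies are given in electronic energy at B3LYP-D3/TZVP in the gas phase, unless something else is named, and a barrier is counted from the reactant as the data set optimised it on its own. The RGD1 data set reports no path followed from this saddle point at a DFT level; it assigned the saddle point to this reaction with a trained classifier; the energies, at B3LYP-D3/TZVP, are the set's own, and the bond orders and charges are ours, at B3LYP-D3(BJ)/def2-SVP on the set's geometries. For the forward direction the calculation gives a barrier of 67.7 kcal/mol in electronic energy at B3LYP-D3/TZVP in the gas phase (above the reactant as the data set optimised it on its own). Between the two sides it gives a reaction energy in electronic energy at B3LYP-D3/TZVP in the gas phase (between the molecules of the two sides, each as the data set optimised it on its own) that comes to 30.6 kcal/mol. For the way back it gives a reverse barrier of 37.1 kcal/mol in electronic energy at B3LYP-D3/TZVP in the gas phase (above the separate products, each as the data set optimised it on its own).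

Then the verdicts, one at a time. On the barrier: the blind forecast of 72.0 kcal/mol for the barrier in electronic energy at B3LYP-D3/TZVP in the gas phase (above the reactant as the data set optimised it on its own) lies 4.3 kcal/mol over the calculated value. On the look of the transition state: the blind forecast that the transition state would be late does not hold: this is a central transition state. On the forming bond: the blind forecast of 1.40 Å for C2-H3 at the transition state is 0.10 Å shorter than the calculated value and counts as a hit. On the breaking carbon-carbon bond: the forecast of 2.20 Å for C9-C2 is 0.30 Å shorter than the calculated value.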